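Two groups sit on the reacting atoms in `CC/[CH:7]=[CH:4]/[CH:8]=[CH2:9].FC(F)[CH:3]=[O:5]>>CC[C@H:7]1[CH:4]=[CH:8][CH2:9][O:5][C@H:3]1C(F)F`: an ethyl group on C7, at one end of the four-carbon chain C7, C4, C8, C9, and a difluoromethyl group on C3, the carbonyl carbon of the aldehyde. The other end of the chain, C9, is a bare methylene end, and O5 carries no substituent. Comparing the two sides, the new bonds C7-C3 and C9-O5 form. C3-O5, C7-C4 and C8-C9 each drop to a single bond, and C4-C8 rises to a double bond. The product ring has six members, with the ethyl and difluoromethyl groups on the neighbouring carbons C7 and C3.

The step drawn here, read from left to right, is a hetero-Diels-Alder reaction of a diene with a heterodienophile.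

The forecaster reasoned that the two fluorines would pull electron density away and lower the empty carbonyl orbital. It expected the ethyl group to raise the filled orbital of the diene a little and to help electron flow toward the carbonyl. The forecaster judged that the barrier should lie a bit below that of an unactivated carbonyl cycloaddition. On the energy of reaction, the forecaster reasoned that two pi bonds would be traded for two sigma bonds, one of them a strong carbon-oxygen single bond. It argued that losing a strong carbonyl pi bond should release less energy than an all-carbon cycloaddition would.

How high is the barrier for this step? The setting, unless another is named: electronic energy, ωB97M-V/def2-TZVP//B3LYP-D3(BJ)/def2-SVP, the gas phase, with a barrier measured from the separated molecules. The endo transition state, with its ring of six reacting atoms, has a 20.2 kcal/mol barrier above the separated molecules, in electronic energy at ωB97M-V/def2-TZVP//B3LYP-D3(BJ)/def2-SVP in the gas phase. The blind forecast of 23.0 kcal/mol for the barrier in electronic energy above the separated molecules at ωB97M-V/def2-TZVP//B3LYP-D3(BJ)/def2-SVP in the gas phase turned out 2.8 kcal/mol too high.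

The same structures can then be taken through other levels of theory. With the saddle point and the minima on both sides kept as optimised at B3LYP-D3(BJ)/def2-SVP, the barrier in electronic energy above the separated molecules in the gas phase comes to 13.4 kcal/mol at B3LYP-D3(BJ)/def2-SVP, 15.0 kcal/mol at M06-2X/6-31G(d), 22.1 kcal/mol at ωB97X-D/def2-TZVP and 20.2 kcal/mol at ωB97M-V/def2-TZVP. Two shifts against the starting level come next. Going from B3LYP-D3(BJ)/def2-SVP to M06-2X/6-31G(d)//B3LYP-D3(BJ)/def2-SVP, in electronic energy in the gas phase, raises the barrier, counted from the separated molecules, by 1.6 kcal/mol. In the second comparison, going from B3LYP-D3(BJ)/def2-SVP to ωB97X-D/def2-TZVP//B3LYP-D3(BJ)/def2-SVP, in electronic energy in the gas phase, raises the barrier, counted from the separated molecules, by 8.7 kcal/mol.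

What remains is where the step leads. The path ends with a reaction energy that comes to -25.9 kcal/mol between the minima at the two ends of the path, in electronic energy at ωB97M-V/def2-TZVP//B3LYP-D3(BJ)/def2-SVP in the gas phase. The calculation also has a reaction energy that comes to -23.7 kcal/mol between the minima at the two ends of the path, in electronic energy at B3LYP-D3(BJ)/def2-SVP in the gas phase. The two sides show a reaction energy that comes to -32.1 kcal/mol between the separate, relaxed molecules of the two sides, in electronic energy at ωB97M-V/def2-TZVP//B3LYP-D3(BJ)/def2-SVP in the gas phase. The blind forecast of -24.0 kcal/mol for the reaction energy in electronic energy between the separate, relaxed molecules of the two sides at ωB97M-V/def2-TZVP//B3LYP-D3(BJ)/def2-SVP in the gas phase turned out 8.1 kcal/mol too high.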